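`[O:3]=[CH:5][NH2:6].C=C[CH:4](N)[OH:8]`

Two bonds have to be made, C5-H4 and O3-H8, and two have to be broken, H4-C4 and H8-O8. The reacting molecules are `[O:3]=[CH:5][NH2:6]` and `C=C[CH:4](N)[OH:8]`. In the molecule with the vinyl group, C4 carries an amino group, the hydrogen H4 and the oxygen O8, and O8 holds H8. In the other molecule, C5 carries the nitrogen N6 and is doubly bonded to O3. Both hydrogens leave the molecule with the vinyl group and land on its partner: H4 passes from carbon to carbon, and H8 passes from oxygen to oxygen. C4-O8 rises to a double bond and C5-O3 drops to a single bond, which gives `NCO` and `C=CC(N)=O`. At the saddle point, six of the seven named atoms form a ring, and a bond that changes only in its computed order, C5-N6, lies outside it.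

The saddle point and the minima on both sides were optimised at B3LYP-D3(BJ)/def2-SVP; each other level is a single point on those geometries. How high does the saddle point stand above the two separated molecules? What is the energy of the exchange between the two sides? How far do these two numbers differ from one level to the next?

The level is B3LYP-D3(BJ)/def2-SVP in the gas phase and the energies are given in electronic energy, unless something else is named; a barrier is counted from the separated molecules. For the saddle point, the calculation gives a 25.8 kcal/mol barrier in electronic energy above the separated molecules at B3LYP-D3(BJ)/def2-SVP in the gas phase. The exchange itself comes out with a -2.6 kcal/mol reaction energy in electronic energy between the separate, relaxed molecules of the two sides at B3LYP-D3(BJ)/def2-SVP in the gas phase.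

The next level in the series leaves out the dispersion term. Its single point carries a 30.4 kcal/mol barrier in electronic energy above the separated molecules at B3LYP/def2-SVP//B3LYP-D3(BJ)/def2-SVP in the gas phase. For the exchange, the same single point has a -3.1 kcal/mol reaction energy in electronic energy between the separate, relaxed molecules of the two sides at B3LYP/def2-SVP//B3LYP-D3(BJ)/def2-SVP in the gas phase. The dispersion term has a share of its own: at B3LYP-D3(BJ)/def2-SVP, in electronic energy, the D3(BJ) dispersion term lowers the barrier, counted from the separated molecules, by 4.6 kcal/mol.

Another functional and another basis set come in next. The saddle point now stands at a 33.1 kcal/mol barrier in electronic energy above the separated molecules at M06-2X/def2-TZVP//B3LYP-D3(BJ)/def2-SVP in the gas phase, and the exchange is assigned a -2.6 kcal/mol reaction energy in electronic energy between the separate, relaxed molecules of the two sides at M06-2X/def2-TZVP//B3LYP-D3(BJ)/def2-SVP in the gas phase. Set against B3LYP-D3(BJ)/def2-SVP, M06-2X/def2-TZVP//B3LYP-D3(BJ)/def2-SVP raises the barrier, counted from the separated molecules, by 7.3 kcal/mol, both in electronic energy in the gas phase.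

The series closes with one further functional on that same basis set. This single point gives a 34.6 kcal/mol barrier in electronic energy above the separated molecules at ωB97M-V/def2-TZVP//B3LYP-D3(BJ)/def2-SVP in the gas phase. The exchange has a -2.6 kcal/mol reaction energy in electronic energy between the separate, relaxed molecules of the two sides at ωB97M-V/def2-TZVP//B3LYP-D3(BJ)/def2-SVP in the gas phase. Set against B3LYP-D3(BJ)/def2-SVP, ωB97M-V/def2-TZVP//B3LYP-D3(BJ)/def2-SVP raises the barrier, counted from the separated molecules, by 8.8 kcal/mol, both in electronic energy in the gas phase.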